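What actually moves when this alcohol passes two hydrogens to a carbonyl group?

A good place to begin is the drawing itself: `COC(OC)[CH2:9][OH:5].CC(C)[CH:7]=[O:8]>>COC(OC)[CH:9]=[O:5].CC(C)[CH2:7][OH:8]`. Look at the left side. C9 bears O5, and H5 is bonded to that oxygen. H9 is one of the two hydrogens on C9. The carbon next to C9 carries two methoxy groups, and its bonds stay as drawn on both sides. Now look at the partner. C7 is joined to O8 by a double bond and carries one hydrogen of its own, and the carbon next to C7 carries two methyl groups. Neither molecule holds a ring.

The step drawn here, read from left to right, is an uncatalysed transfer of two hydrogens from an alcohol to a carbonyl group.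

Now read off what the drawing demands. H9 starts on C9 and ends on C7. H5 starts on O5 and ends on O8. In the drawing H9-C7 forms, H5-O8 forms, H9-C9 breaks and O5-H5 breaks. On the two oxygen-bearing carbons, C9-O5 rises to a double bond and C7-O8 drops to a single bond. The alcohol end of the left molecule becomes a carbonyl group, and the carbonyl group of the right molecule becomes an alcohol end.

Before we follow the path, here is how to read it. The level is B3LYP-D3(BJ)/def2-SVP in the gas phase and the energies are given in electronic energy, unless something else is named; a barrier is counted from the complex of the two partners. The bond orders are of Wiberg's kind, in the IAO basis.

Now watch H9 and H5, the two atoms that change partners: 25% into the stretch of the path in which the bonds change, the electronic energy at B3LYP-D3(BJ)/def2-SVP in the gas phase stands at 16.3 kcal/mol above the complex of the two partners; H9-C7 is 1.68 Å long (bond order 0.11), H5-O8 is 1.52 Å long (0.15), H9-C9 is 1.11 Å long (0.82), O5-H5 is 0.99 Å long (0.72).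

Where does the transition state lie? The transition state lies at 52% of the stretch of the path in which the bonds change.

How high does it stand? The calculation gives a barrier of 29.2 kcal/mol in electronic energy above the complex of the two partners at B3LYP-D3(BJ)/def2-SVP in the gas phase. Beside it stands a barrier of 34.4 kcal/mol in electronic energy above the complex of the two partners at ωB97M-V/def2-TZVP//B3LYP-D3(BJ)/def2-SVP in the gas phase.

How far have the bond changes come there? Judged by how far the bond changes have come at the transition state, 51% on average (under 40% early, over 60% late), the transition state is central; the per cent of the stretch says where it lies on the way, which is another measure. Take H9: H9-C9 and H9-C7 are about equally far along at the transition state. Take H5: H5-O8 and O5-H5 are about equally far along at the transition state. The path has a single stage.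

Return to H9 and H5, and to the atoms C9, C7, O5 and O8 that they leave and reach: 76% into the stretch of the path in which the bonds change, the electronic energy at B3LYP-D3(BJ)/def2-SVP in the gas phase stands at 18.8 kcal/mol above the complex of the two partners; H9-C7 is 1.13 Å long (bond order 0.80), H5-O8 is 0.99 Å long (0.72), H9-C9 is 1.65 Å long (0.13), O5-H5 is 1.52 Å long (0.15). The point at 76% of that stretch is not the path's end: its energy stands 15.9 kcal/mol above the minimum at the product end of the path. The step has a reaction energy of 2.9 kcal/mol in electronic energy between the minima at the two ends of the path at B3LYP-D3(BJ)/def2-SVP in the gas phase.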